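Which bonds have to be made and broken in `C[B:4](C)[C@@H:8]1[CH:9]=[CH:2][CH:3]=[C:6]1c1cccc(F)c1>>C[B:4](C)[C@H:9]1[CH:8]=[C:6](c2cccc(F)c2)[CH:3]=[CH:2]1`?

The bond to make is B4-C9 and the bond to break is B4-C8. As drawn, from left to right, this step is a [1,5]-sigmatropic shift of a boryl group around a cyclopentadiene ring.

Start with the reactant. It has a five-membered carbon ring, read round as C8, C9, C2, C3, C6 and back to C8. Two double bonds stand in that ring, C9-C2 and C3-C6, and the single bond C2-C3 joins them. C8 is the one ring atom with four single bonds: to C9, to C6, to a hydrogen and to B4, and it is drawn as a stereocentre. Boron B4 carries two methyl groups and has C8 as its third neighbour. C9, C2 and C3 each carry one hydrogen. C6 carries no hydrogen; its substituent is a phenyl ring with a fluorine meta to the point of attachment. C6 is bonded to C8, so the aryl-bearing carbon is a direct neighbour of the carbon that holds boron. No atom carries a formal charge in either structure.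

Now the changes, all in the same step. B4-C8 breaks. B4-C9 forms. C9-C2 drops to a single bond. C3-C6 drops to a single bond. C8-C6 rises to a double bond. C2-C3 rises to a double bond. The two methyl groups stay on boron, and the aryl group stays on C6.

The product is again a cyclopentadiene, with boron on C9, which is now the ring atom with four single bonds and the new stereocentre. C8 is now a doubly bonded ring carbon with one hydrogen, and C6 is no longer a direct neighbour of the carbon that holds boron.

Counted from the reactant at its lowest located minimum; in this class one molecule passes through the saddle point; all at B3LYP-D3(BJ)/def2-SVP, geometries and harmonic frequencies too, as an ideal gas at 298.15 K and 1 atm. A Gibbs free energy of activation adds to the electronic barrier the changes in zero-point energy, thermal enthalpy and, times minus the temperature, entropy. The barrier goes from 5.0 kcal/mol in electronic energy to 5.7 kcal/mol in free energy: by +0.7 kcal/mol. One molecule keeps its translation and nearly all its rotation: the entropy term alone comes to +1.4 kcal/mol. Over 46 counted reactions of the class: a median of +0.8 kcal/mol, +0.3 kcal/mol to +1.2 kcal/mol for four in five; here it lies inside that range. Among these reactions a correction of +0.8 kcal/mol brought the electronic barrier to the one in free energy, within a margin of 0.5 kcal/mol, in at least four cases in five. Here: 5.0 kcal/mol plus 0.8 kcal/mol makes 5.8 kcal/mol, against 5.7 kcal/mol computed: 0.1 kcal/mol apart, inside the margin.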